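`C[C:1](=[CH2:2])[C:9](F)=[CH2:6].CC(=O)OC[CH:8]=[O:7]`

The question is what exchanging the acetoxymethyl group on C8 for a difluoromethyl group does to the barrier and to the transition state of this ring closure.

Start with the structures. The diene `C[C:1](=[CH2:2])[C:9](F)=[CH2:6]` carries a methyl group on C1 and a fluorine on C9, and these two atoms stand next to its methylene ends, C2 and C6. The two aldehydes are `CC(=O)OC[CH:8]=[O:7]` and `FC(F)[CH:8]=[O:7]`. In each, C8 is the aldehyde carbon and O7 its oxygen, and the group that varies sits on C8 itself. For the acetoxymethyl member the reaction is drawn as `C[C:1](=[CH2:2])[C:9](F)=[CH2:6].CC(=O)OC[CH:8]=[O:7]>>CC(=O)OC[C@@H:8]1[CH2:2][C:1](C)=[C:9](F)[CH2:6][O:7]1`. Here C2-C8 and C6-O7 form. C1-C9 rises to a double bond, while C2-C1, C9-C6 and C8-O7 each drop to a single bond. The change stands directly on an atom that gains a bond, and the diene is the same in both members.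

From these structures one would expect the pull of the group on C8 to matter. The forecaster reasoned that the electrophilicity of C8 would govern the barrier. The forecaster expected the difluoromethyl group to pull density out of the carbon-oxygen double bond and to make C8 more positive. It reasoned that the acetoxymethyl group would withdraw only weakly by induction. The forecaster concluded that the difluoromethyl member would have the lower barrier and expected a clear gap between the two.

Here the level is ωB97M-V/def2-TZVP//B3LYP-D3(BJ)/def2-SVP in the gas phase, energies are told in electronic energy and a barrier is measured from the separated molecules, save where something else is named. The blind forecast that the difluoromethyl member would have the lower barrier holds: the barrier in electronic energy above the separated molecules at ωB97M-V/def2-TZVP//B3LYP-D3(BJ)/def2-SVP in the gas phase for the acetoxymethyl member, 27.5 kcal/mol, is higher than that for the difluoromethyl member, 21.2 kcal/mol. Concerning the size of the gap, the blind forecast of 3.0 kcal/mol for the gap by which the difluoromethyl member would lie below the other, both barriers taken in electronic energy above the separated molecules at ωB97M-V/def2-TZVP//B3LYP-D3(BJ)/def2-SVP in the gas phase, came out 3.3 kcal/mol too small. In the calculation, the barrier in electronic energy above the separated molecules at ωB97M-V/def2-TZVP//B3LYP-D3(BJ)/def2-SVP in the gas phase of the acetoxymethyl member lies 6.3 kcal/mol above that of the difluoromethyl member.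

Next come the transition states, where the reacting atoms form a ring of six atoms on the exo path in each member. The bond orders are of Wiberg's kind, in the IAO basis, at B3LYP-D3(BJ)/def2-SVP. The varied group stands on C8. The bond to look at is therefore the new one at that carbon, and C6-O7 comes into the same reading. The acetoxymethyl member has lengths of 2.03 Å for C2-C8 and 2.06 Å for C6-O7 at the transition state of the acetoxymethyl member. The difluoromethyl member shows lengths of 2.00 Å for C2-C8 and 2.12 Å for C6-O7 at the transition state of the difluoromethyl member. Across the pair, the two members are about the same in the C2-C8 distance and the mean share of their change in bond order that the two forming bonds have made, all at the transition state.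

What remains is the bond that closes onto the aldehyde oxygen. C6-O7 at the transition state of the difluoromethyl member, 2.12 Å, is longer than that bond at the transition state of the acetoxymethyl member, 2.06 Å. At the transition state of the difluoromethyl member, C6-O7 is less advanced than C2-C8.

How evenly do the two forming bonds change? The acetoxymethyl member has a synchronicity of 0.84 at the transition state of the acetoxymethyl member, and the difluoromethyl member has a synchronicity of 0.79 at the transition state of the difluoromethyl member. Where on the path do these saddle points stand? The transition state is central in both members.

Where does the step end? The product of the acetoxymethyl member is `CC(=O)OC[C@@H]1CC(C)=C(F)CO1`, and that of the difluoromethyl member is `CC1=C(F)CO[C@@H](C(F)F)C1`, each with a ring of six atoms. The reaction energy in electronic energy between the separate, relaxed molecules of the two sides at ωB97M-V/def2-TZVP//B3LYP-D3(BJ)/def2-SVP in the gas phase for the acetoxymethyl member, -27.2 kcal/mol, is higher than that for the difluoromethyl member, -32.9 kcal/mol.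

For comparison with the barriers above, the barrier in electronic energy above the separated molecules at B3LYP-D3(BJ)/def2-SVP in the gas phase for the acetoxymethyl member, 21.1 kcal/mol, is higher than that for the difluoromethyl member, 14.1 kcal/mol.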